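`COC(=O)[C:7]1=[CH:3][C@@H:1]2C[C@H](Br)[C@H:9]1[O:5][C:2]2=O`

C9 carries the ring oxygen O5, and it stands next to C7, which bears the ester group, and next to the ring carbon that bears the bromine. C1 carries the carbonyl carbon C2 and stands next to C3, the other alkene carbon, and next to the ring methylene. The lactone bridge O5-C2 thus spans a six-membered carbon ring. The whole step is drawn as `COC(=O)[C:7]1=[CH:3][C@@H:1]2C[C@H](Br)[C@H:9]1[O:5][C:2]2=O>>COC(=O)[C:7]1=[CH:9][C@@H](Br)C[CH:1]=[CH:3]1.O=[C:2]=[O:5]`.

The step drawn here, read from left to right, is a retro-Diels-Alder loss of carbon dioxide from the bicyclic adduct of a 2-pyrone and an alkene.

Two bonds break, C1-C2 and C9-O5. C1-C3 and C7-C9 each rise to a double bond, O5-C2 rises to a double bond in the leaving molecule, and C3-C7 drops to a single bond.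

What should one make of that from the structures alone? The forecaster reasoned that C9-O5 would be the weaker and the more polar of the two breaking bonds. It reasoned, mistakenly, that loosening C9-O5 would spread character from C9 over the alkene toward the ester carbonyl; the ester sits on C7, the middle carbon of that allyl unit, so the character can spread to C3 but not into the ester. The forecaster expected nothing comparable at C1, again mistakenly: C1 is also allylic, and character there can spread through the alkene to the ester. C9-O5 was expected to stretch ahead of C1-C2. The forecaster judged the step pericyclic and concerted, with a single transition state and no intermediate. It pictured the transition state toward the fragments with both bonds long, and it judged that late. It reasoned that the ester-bearing alkene and the opening of the bicyclic lactone would bring the barrier down somewhat.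

For the energies, unless the sentence names something else, read every energy as electronic energy at B3LYP-D3(BJ)/def2-SVP in the gas phase and every barrier as measured from the minimum at the reactant end of the path. For the bonds, bond orders are Wiberg bond orders in the IAO basis and charges are IAO charges.

What do C1-C2 and C9-O5 measure on the climb? Once 27% of the stretch of the path in which the bonds change lies behind, the electronic energy at B3LYP-D3(BJ)/def2-SVP in the gas phase has come to 23.9 kcal/mol above the minimum at the reactant end of the path; C1-C2 measures 1.59 Å (bond order 0.85), C9-O5 measures 1.92 Å (0.59).

Where on the stretch does the saddle point stand? 51% of the stretch of the path in which the bonds change lies before the transition state.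

How far have the two breaking bonds gone by then? The blind forecast that the transition state would be late does not hold: at the transition state the two breaking bonds stand, on average, at 54% of their change in bond order; under 40% counts as early and over 60% as late, so it is central; the per cent of the stretch measures something else, the place on the way.

Which bond moves sooner, C9-O5 or C1-C2? The blind forecast that C9-O5 would change before C1-C2 along the path holds: along the path C1-C2 lags behind C9-O5.

And where does each bond reach its midpoint? C9-O5 is half changed at 38% of the stretch of the path in which the bonds change, and C1-C2 is half changed at 59% of that stretch.

How many stages does the path need? The blind forecast that the path would run in one stage holds: the path runs in one stage.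

How high is the saddle point? The calculation gives a barrier of 38.3 kcal/mol at ωB97M-V/def2-TZVP//B3LYP-D3(BJ)/def2-SVP in the gas phase, in electronic energy, above the minimum at the reactant end of the path. The path itself carries a barrier of 31.2 kcal/mol at B3LYP-D3(BJ)/def2-SVP in the gas phase, in electronic energy, above the minimum at the reactant end of the path. The blind forecast of 29.0 kcal/mol for the barrier in electronic energy above the minimum at the reactant end of the path at B3LYP-D3(BJ)/def2-SVP in the gas phase turned out 2.2 kcal/mol too low.

Past the saddle point, what remains of C1-C2 and C9-O5? Once 96% of the stretch of the path in which the bonds change lies behind, the electronic energy at B3LYP-D3(BJ)/def2-SVP in the gas phase has come to 12.3 kcal/mol above the minimum at the reactant end of the path; C1-C2 measures 2.36 Å (bond order 0.09), C9-O5 measures 2.44 Å (0.03).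

At 96% of that stretch the path is not yet at its end: the energy there lies 23.8 kcal/mol above the minimum at the product end of the path. The step has a -11.5 kcal/mol reaction energy at B3LYP-D3(BJ)/def2-SVP in the gas phase, in electronic energy, between the minima at the two ends of the path.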